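`CCO[C@]12[C@@H](CBr)CC[C@H]1OC(=O)[C:5]2=[CH2:8].C1CC[CH:3]CC1`

Student: What happens when the cyclohexyl radical meets this substrate?

Tutor: How close do C3 and C8 come at the transition state, and what does reaching it cost? Let us read the structures before we touch any numbers. The reaction as drawn is `CCO[C@]12[C@@H](CBr)CC[C@H]1OC(=O)[C:5]2=[CH2:8].C1CC[CH:3]CC1>>CCO[C@]12[C@@H](CBr)CC[C@H]1OC(=O)[C:5]2[CH2:8][CH:3]1CCCCC1`. The step is an attack of a carbon radical at the methylene carbon of an alkene that bears a carbonyl group. One bond forms, C8-C3, and it joins the methylene carbon C8 of the substrate to the radical carbon C3 of the cyclohexyl ring. C8-C5, drawn double in the substrate, turns into a single bond, and the product carries its radical centre on C5.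

Which groups sit next to the reacting atoms? C8 bears two hydrogens and is bonded to C5. C5 is bonded to the carbonyl carbon of the ring ester group and to the ring carbon that bears the ethoxy group. C3 bears one hydrogen and lies between two ring carbons.

Now for the two bonds at the transition state: how long is each one? The optimised structure shows C8-C3 at 2.41 Å at the saddle point and C8-C5 at 1.34 Å at the transition state. For comparison, the drawn double bond appears as C8-C5 at 1.32 Å in the path's first minimum. The new bond appears as C8-C3 at 1.55 Å in the path's last minimum, beside a C8-C5 separation of 1.48 Å at the end of the path.

How large is the barrier, and where does the step finish? For the energies, barriers count from the partners' complex, in gas-phase free energy (298 K, 1 atm, low modes after Grimme). The energies and coordinates come from the neural network potential OrbMol v2. The climb comes out as a 2.6 kcal/mol barrier. The step closes with a -27.0 kcal/mol reaction energy between the path's two minima. The barrier counts from one arrangement and conformer of the partners, and a lower one is not ruled out. The potential was built to copy ωB97M-V with def2-TZVPD.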